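`C[C:6](=[O:9])[C@H:3](C1CCC1)[SiH3:2]`

C3 carries a silyl group, a cyclobutyl ring and one hydrogen, and it sits next to the carbonyl carbon C6, which bears a methyl group and O9: `C[C:6](=[O:9])[C@H:3](C1CCC1)[SiH3:2]>>C/[C:6]([O:9][SiH3:2])=[CH:3]/C1CCC1`. As drawn, from left to right, this step is a 1,3-shift of a silyl group from carbon to oxygen. Si2-O9 forms and Si2-C3 breaks, while C6-O9 drops to a single bond and C3-C6 rises to a double bond.

The forecaster pictured silicon briefly bonded to both C3 and O9 in one move. It reasoned that silicon should tolerate this extra bonding well. The forecaster expected a cost from the tight geometry, and it reasoned that the carbon-oxygen bond would have to lengthen before the silicon-oxygen bond was complete. It thought the methyl group and the cyclobutyl ring would help a little by donating electron density to the new double bond. The forecaster assumed that the hydrogens on silicon would leave room in the tight arrangement. For the overall balance, the forecaster reasoned that the strong silicon-oxygen bond would more than pay for the weaker silicon-carbon bond and the lost carbonyl. It expected further help from the oxygen lone pair and the trisubstituted double bond of the product. The forecaster concluded that the step should run downhill.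

Now to the energies. What follows is electronic energy at ωB97M-V/def2-TZVP on geometries from B3LYP-D3(BJ)/def2-SVP in the gas phase wherever nothing else is named, with each barrier counted from the reactant at its lowest located minimum. For this step the calculation finds a 30.4 kcal/mol barrier in electronic energy above the reactant at its lowest located minimum at ωB97M-V/def2-TZVP//B3LYP-D3(BJ)/def2-SVP in the gas phase. The blind forecast of 30.0 kcal/mol for the barrier in electronic energy above the reactant at its lowest located minimum at ωB97M-V/def2-TZVP//B3LYP-D3(BJ)/def2-SVP in the gas phase lies 0.4 kcal/mol under the calculated value and counts as a hit.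

Other kinds of energy come next, starting from that bare electronic figure. Including zero-point energy leaves a 29.9 kcal/mol barrier in electronic energy with zero-point energy above the reactant at its lowest located minimum at ωB97M-V/def2-TZVP//B3LYP-D3(BJ)/def2-SVP in the gas phase. Enthalpy brings a 29.4 kcal/mol barrier in enthalpy above the reactant at its lowest located minimum at ωB97M-V/def2-TZVP//B3LYP-D3(BJ)/def2-SVP in the gas phase. Free energy brings a 29.9 kcal/mol barrier in free energy (harmonic, 1 atm) above the reactant at its lowest located minimum at ωB97M-V/def2-TZVP//B3LYP-D3(BJ)/def2-SVP in the gas phase. A different handling of the low modes gives a 30.2 kcal/mol barrier in free energy (low modes after Grimme, 1 atm) above the reactant at its lowest located minimum at ωB97M-V/def2-TZVP//B3LYP-D3(BJ)/def2-SVP in the gas phase. The standard state of a free energy for a dissolved species is the fixed concentration at which that species is taken to stand. On that footing, the harmonic treatment gives a 29.9 kcal/mol barrier in free energy (harmonic, 1 M) above the reactant at its lowest located minimum at ωB97M-V/def2-TZVP//B3LYP-D3(BJ)/def2-SVP in the gas phase. The low-mode treatment there gives a 30.2 kcal/mol barrier in free energy (low modes after Grimme, 1 M) above the reactant at its lowest located minimum at ωB97M-V/def2-TZVP//B3LYP-D3(BJ)/def2-SVP in the gas phase.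

The method can change while the structures stay put. Keeping the structures of the saddle point and of the minima on both sides as B3LYP-D3(BJ)/def2-SVP gave them, the barrier in electronic energy above the reactant at its lowest located minimum in the gas phase is 34.3 kcal/mol at B3LYP-D3(BJ)/def2-SVP, 32.1 kcal/mol at B3LYP/6-31G(d), 32.9 kcal/mol at PBE0-D3(BJ)/def2-SVP, 35.7 kcal/mol at ωB97X-D/def2-SVP and 30.4 kcal/mol at ωB97M-V/def2-TZVP. Taking these one at a time, in electronic energy in the gas phase, the change from B3LYP-D3(BJ)/def2-SVP to B3LYP/6-31G(d)//B3LYP-D3(BJ)/def2-SVP lowers the barrier, counted from the reactant at its lowest located minimum, by 2.2 kcal/mol. Likewise, in electronic energy in the gas phase, the change from B3LYP-D3(BJ)/def2-SVP to PBE0-D3(BJ)/def2-SVP//B3LYP-D3(BJ)/def2-SVP lowers the barrier, counted from the reactant at its lowest located minimum, by 1.4 kcal/mol. Then, in electronic energy in the gas phase, the change from B3LYP-D3(BJ)/def2-SVP to ωB97X-D/def2-SVP//B3LYP-D3(BJ)/def2-SVP raises the barrier, counted from the reactant at its lowest located minimum, by 1.4 kcal/mol.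

Continuum solvent is the remaining change. Going from the gas phase to a conductor-like polarizable continuum model of acetonitrile at B3LYP-D3(BJ)/def2-SVP, in electronic energy, moves the barrier, counted from the reactant at its lowest located minimum, by 0.5 kcal/mol, which counts as about the same. Also, going from the gas phase to the SMD (solvation model based on density) continuum model of acetonitrile at B3LYP-D3(BJ)/def2-SVP, in electronic energy, moves the barrier, counted from the reactant at its lowest located minimum, by 0.1 kcal/mol, which counts as about the same. Next, going from the gas phase to a conductor-like polarizable continuum model of toluene at B3LYP-D3(BJ)/def2-SVP, in electronic energy, moves the barrier, counted from the reactant at its lowest located minimum, by 0.3 kcal/mol, which counts as about the same. And going from the gas phase to the SMD (solvation model based on density) continuum model of toluene at B3LYP-D3(BJ)/def2-SVP, in electronic energy, moves the barrier, counted from the reactant at its lowest located minimum, by 0.0 kcal/mol, which counts as about the same.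

What remains is where the step leads. The step ends with a reaction energy in electronic energy between the minima at the two ends of the path at ωB97M-V/def2-TZVP//B3LYP-D3(BJ)/def2-SVP in the gas phase that comes to -7.8 kcal/mol. The separate molecules show a reaction energy in electronic energy between the separate, relaxed molecules of the two sides at ωB97M-V/def2-TZVP//B3LYP-D3(BJ)/def2-SVP in the gas phase that comes to -7.8 kcal/mol. The two minima also give a reaction energy in electronic energy between the minima at the two ends of the path at B3LYP-D3(BJ)/def2-SVP in the gas phase that comes to -5.7 kcal/mol. The blind forecast of -12.0 kcal/mol for the reaction energy in electronic energy between the separate, relaxed molecules of the two sides at ωB97M-V/def2-TZVP//B3LYP-D3(BJ)/def2-SVP in the gas phase lies 4.2 kcal/mol under the calculated value.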